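`N/[C:2]([C:3](=O)[CH3:6])=[CH:8]\O`

Let us start with the bonds. C6-C8 forms and C6-C3 breaks, and these are the only connections that are made or lost. Look at the reactant, `N/[C:2]([C:3](=O)[CH3:6])=[CH:8]\O`. The methyl carbon C6 sits on the carbonyl carbon C3, C3 is joined to C2, and C2 bears the amino group and is double-bonded to C8, the carbon that carries the hydroxyl group. Where does the methyl group end up? On C8, as you see in the product `N[C:2](=[C:3]=O)[C@@H:8](O)[CH3:6]`. What happens to the bonds in between? C3-C2 rises to a double bond, which leaves C3 doubly bonded on both sides, to oxygen and to C2. C2-C8 drops to a single bond, and C8 becomes a stereocentre with four different neighbours.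

Now trace the reacting atoms at the saddle point: C6, C3, C2 and C8 form a ring of four atoms. The methyl group passes from one end of a three-carbon chain to the other.

How high is the barrier for such a methyl shift, and how does that number depend on the level at which you ask for it? Before any energy you need the convention: what follows is electronic energy at B3LYP-D3(BJ)/def2-SVP in the gas phase wherever nothing else is named, with each barrier counted from the minimum at the reactant end of the path. The saddle point and the minima on both sides were optimised at that level, and every other level is a single point on those structures.

Begin with the geometry's own level, where the calculation finds a barrier of 79.1 kcal/mol in electronic energy above the minimum at the reactant end of the path at B3LYP-D3(BJ)/def2-SVP in the gas phase. Between the two minima lies a 22.8 kcal/mol reaction energy in electronic energy between the minima at the two ends of the path at B3LYP-D3(BJ)/def2-SVP in the gas phase.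

What does the dispersion term contribute? Leaving it out yields a barrier of 79.3 kcal/mol in electronic energy above the minimum at the reactant end of the path at B3LYP/def2-SVP//B3LYP-D3(BJ)/def2-SVP in the gas phase. As for the shift, at B3LYP-D3(BJ)/def2-SVP, in electronic energy, the D3(BJ) dispersion term moves the barrier, counted from the minimum at the reactant end of the path, by 0.2 kcal/mol, which counts as about the same. The reaction energy comes out as a 22.7 kcal/mol reaction energy in electronic energy between the minima at the two ends of the path at B3LYP/def2-SVP//B3LYP-D3(BJ)/def2-SVP in the gas phase.

Next, change both the functional and the basis set. The single points give a barrier of 80.9 kcal/mol in electronic energy above the minimum at the reactant end of the path at ωB97M-V/def2-TZVP//B3LYP-D3(BJ)/def2-SVP in the gas phase, and for the two minima a 19.9 kcal/mol reaction energy in electronic energy between the minima at the two ends of the path at ωB97M-V/def2-TZVP//B3LYP-D3(BJ)/def2-SVP in the gas phase. Which way does the barrier shift, and by how much? Set against B3LYP-D3(BJ)/def2-SVP, ωB97M-V/def2-TZVP//B3LYP-D3(BJ)/def2-SVP raises the barrier, counted from the minimum at the reactant end of the path, by 1.8 kcal/mol, both in electronic energy in the gas phase.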